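What could the forecaster see, and what could it not? It had the drawn step, the bonds that change and the question put to it, and it had no number of the calculation. The step as drawn is `C=C[N:8]=[N+:9]=[N-:6].C[C:5](C)=[CH:4]C1CC1>>C=C[N:8]1[N:9]=[N:6][C@H:4](C2CC2)[C:5]1(C)C`. The step drawn here, read from left to right, is a 1,3-dipolar cycloaddition of an azide to an alkene. Partner A is `C=C[N:8]=[N+:9]=[N-:6]`, which bears N6, N8 and N9, and partner B is `C[C:5](C)=[CH:4]C1CC1`, which bears C4 and C5. In the drawing, N8 carries the vinyl group and N6 is the free end of the azide chain, with N9 between them. C4 carries the cyclopropyl group and one hydrogen, and C5 carries two methyl groups. Two bonds form, N8-C5 and N6-C4, and a five-membered ring closes. The open questions are how long those two bonds are at the saddle point, where on the path it lies, and how high it stands.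

The forecaster reasoned that the two methyl groups on C5 and the vinyl group on N8 would both hold back the N8-C5 bond. It reasoned that the unsubstituted N6 and the less substituted C4 would meet more easily. It expected the N6-C4 distance to be the shorter one, and it expected the N8-C5 distance to stay noticeably longer. The forecaster thought that the azide unit would have to bend and that the alkene carbons would have to pyramidalize. It reasoned that neither partner would give a strong electronic push, and it reasoned that a free-energy scale would also charge for joining two separate molecules. The forecaster guessed a figure for the barrier from these costs. The forecaster reasoned that bond formation would be partial on both sides, and it judged that the transition state would be central.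

Does any stop lie between the two ends of the path? The path runs in one stage. Then how long are the forming bonds at the saddle point? The optimised structure has N8-C5 at 2.22 Å at the transition state. The forecast of 2.40 Å for N8-C5 came out 0.18 Å too long. And the second forming bond? The structure also has N6-C4 at 2.13 Å. The forecast of 2.12 Å for N6-C4 came out 0.01 Å too short, which counts as a hit. What do these distances mean against the finished ring? For scale, the calculation gives N8-C5 at 1.48 Å at the product end of the path and N6-C4 at 1.49 Å.

A distance alone leaves open how much bonding is present. The second yardstick is bond order: the bond orders are of Wiberg's kind, in the IAO basis and the charges are IAO charges, at B3LYP-D3(BJ)/def2-SVP. The saddle point shows a bond order of 0.27 for N8-C5 at the transition state and a bond order of 0.36 for N6-C4. What of the bonds that the partners bring with them? There the computed values are a bond order of 1.37 for N8-N9, a bond order of 1.47 for C5-C4 and a bond order of 2.08 for N9-N6. How far has each forming bond travelled between the two ends of the path? N8-C5 stands at 29% of its change in bond order, and N6-C4 stands at 37% of its change in bond order. On average the two forming bonds stand at 33% of their change in bond order. The blind forecast that the transition state would be central does not hold: the transition state is early.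

Now the cost of reaching that structure, and here the terms of the account have to be fixed. Unless the sentence names something else, read every energy as free energy (low modes after Grimme, 1 atm) at ωB97M-V/def2-TZVP on geometries from B3LYP-D3(BJ)/def2-SVP in the gas phase and every barrier as measured from the separated molecules. Which partner pays more for its new shape? The electronic distortion energy of partner B at B3LYP-D3(BJ)/def2-SVP in the gas phase, 9.5 kcal/mol, is smaller than that of partner A, 22.6 kcal/mol. And what comes back once the distorted partners meet? The 22.6 kcal/mol of electronic energy to distort partner A, the 9.5 kcal/mol of electronic energy to distort partner B and the electronic interaction energy of -17.6 kcal/mol between them add up to the barrier of 14.5 kcal/mol in electronic energy above the separated molecules at B3LYP-D3(BJ)/def2-SVP in the gas phase. Does a continuum medium shift that electronic figure? The barrier, counted from the separated molecules, moves by 0.6 kcal/mol on the way from the gas phase into the SMD (solvation model based on density) continuum model of acetonitrile, at B3LYP-D3(BJ)/def2-SVP, in electronic energy: the two values count as about the same. How much does the whole step release between its two ends? The calculation finds a -13.1 kcal/mol reaction energy between the separate, relaxed molecules of the two sides, in free energy (low modes after Grimme, 1 atm) at ωB97M-V/def2-TZVP//B3LYP-D3(BJ)/def2-SVP in the gas phase. One question remains: how much does the free-energy climb depend on the method? One set of structures, the saddle point and the minima on both sides as optimised at B3LYP-D3(BJ)/def2-SVP, gives a barrier in free energy (low modes after Grimme, 1 atm) above the separated molecules in the gas phase of 28.4 kcal/mol at B3LYP-D3(BJ)/def2-SVP, 35.8 kcal/mol at B3LYP/6-31G(d), 34.1 kcal/mol at M06-2X/6-311+G(d,p), 37.1 kcal/mol at ωB97X-D/def2-TZVP and 35.1 kcal/mol at ωB97M-V/def2-TZVP. The blind forecast of 32.0 kcal/mol for the barrier in free energy (low modes after Grimme, 1 atm) above the separated molecules at ωB97M-V/def2-TZVP//B3LYP-D3(BJ)/def2-SVP in the gas phase came out 3.1 kcal/mol too low.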